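A forecaster given this case could see the structures, the bonds that change and what was asked, and it could see no number of the calculation. Before it stood this reaction: `C[C@H](CCc1ccc(O)cc1)[N@@H+:2]([C@H]1CCc2c(ccc(O)c2O)C1)[C@@:4](Oc1ccccc1)(OC(C)(C)C)[O-:1].[c:3]1([nH:9]cccc1)=[O:5]>>C1C[C@H]([N:2]([C@:4](OC(C)(C)C)(Oc2ccccc2)[OH:1])[C@H](C)CCc2ccc(O)cc2)Cc2c1c(c(cc2)O)O.[OH:5][c:3]1cccc[n:9]1`. In kind, the step is a proton relay via 2-pyridone which converts a zwitterionic tetrahedral adduct into the neutral one. In the substrate, N2 carries H2 and the formal positive charge, and O1 carries the formal negative charge. Both N2 and O1 are bonded to C4, which also bears a phenoxy group and a tert-butoxy group. In the pyridone, H9 is bonded to the ring nitrogen N9, and O5 is doubly bonded to C3, the ring neighbour of N9. Two bonds form, O1-H9 and H2-O5, and two break, N2-H2 and N9-H9.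

The forecaster reasoned that the charge-separated reactant would be very unstable. It expected the alkoxide at O1 to be a far stronger base than the nitrogen of the pyridone. It argued that the proton on N2 would be strongly acidic because N2 stands on a carbon bearing three oxygens. The forecaster thought the ring formed by the two partners well suited to both proton movements. It expected the cost of the step to come mainly from placing the partners and moving the protons, and it assumed that the heavy skeleton would need no costly reorganisation.

The forecaster reasoned that the alkoxide would pull H9 off N9 readily. It expected H9 to run ahead of H2. O1-H9 should then be close to a complete bond at the transition state. The forecaster pictured O5 as a developing pyridonate-like oxygen that would then pull H2 from N2. It expected this second transfer to remain behind, with H2-O5 long at the saddle point and H2 substantially bound to N2.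

The neural network potential OrbMol v2 produced both energies and geometries. Gas-phase electronic energy is meant, measured from the minimum on the reactant side, if nothing else is said; at the reactant end the molecules lie together as one complex. The energies come next. This step carries a 2.5 kcal/mol reaction energy, between the path's two minima, where the products remain together as one complex. At this level the charge-separated reactant complex lies below the product complex, so it is more stable than the forecaster expected. The calculation shows a barrier of 7.3 kcal/mol. The blind guess of 3.0 kcal/mol for the barrier proved 4.3 kcal/mol too low. The path was traced from a single initial conformer.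

The bonds are the remaining question. The Wiberg bond orders were taken from GFN2-xTB. The two bonds that break measure N2-H2 at 1.04 Å at the reactant end and N9-H9 at 1.04 Å at the path's start. N2-H2 in the transition structure, 1.21 Å, is shorter than N9-H9, 1.58 Å. The calculation assigns a bond order of 0.52 for N2-H2 at the transition state and a bond order of 0.16 for N9-H9. For the two carbon-oxygen bonds, the same geometry has a bond order of 1.06 for C4-O1 and a bond order of 1.30 for O5-C3.

The bonds that form come to O1-H9 at 0.99 Å at the product end and H2-O5 at 1.00 Å at the product end. The saddle point shows a bond order of 0.70 for O1-H9 at the saddle and a bond order of 0.35 for H2-O5. In length, the computed structure shows an O1-H9 separation of 1.04 Å at the transition state. The forecast of 1.10 Å for O1-H9 lay 0.06 Å too long. The other new bond appears as H2-O5 at 1.30 Å at the saddle. The guess of 1.35 Å for H2-O5 was 0.05 Å too long. The potential imitates ωB97M-V in def2-TZVPD. To match DFT on similar steps, the energy of the saddle point was lowered by three tenths of a kcal/mol.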